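Trust nothing here that the drawing does not show, and begin with the drawing itself: `FC(F)[C:4]#[N+:5][S-:7].C[C:2](C)=[CH:3]C1CC1>>C[C:2]1(C)[S:7][N:5]=[C:4](C(F)F)[C@H:3]1C1CC1`.

On the left, C4 carries a difluoromethyl group and is drawn with a triple bond to N5. N5 bears the formal positive charge, and S7, bonded to N5, bears the formal negative one. In the other molecule a double bond joins C2 and C3. C2 carries two methyl groups, and C3 carries one hydrogen and a cyclopropyl group.

The step drawn here, read from left to right, is a 1,3-dipolar cycloaddition of a nitrile sulfide to an alkene.

Which end of the one partner meets which end of the other? The labels settle that. Two bonds form, C4-C3 and S7-C2. C3-C2 drops to a single bond. C4-N5 is drawn as a triple bond on the left and as a double bond on the right. The product as drawn holds a five-membered ring. In that ring S7 sits on C2, beside the two methyl groups, and C4 sits on C3, beside the cyclopropyl group.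

All of this is bookkeeping of the two ends. How many stages lie between them? The path runs in one stage.

For the numbers that come, barriers are counted from the complex of the two partners; unless something else is named they are given in electronic energy, in the gas phase, at B3LYP-D3(BJ)/def2-SVP. Likewise, the bond orders are of Wiberg's kind, in the IAO basis.

Now for the atoms that have to meet. C4 has to reach C3, and S7 has to reach C2. How far apart do these pairs stand at the point nearest the start of the stretch in which the bonds change? 1% into the stretch of the path in which the bonds change, the electronic energy at B3LYP-D3(BJ)/def2-SVP in the gas phase stands at 6.3 kcal/mol above the complex of the two partners; C4-C3 is 2.58 Å long (bond order 0.06), S7-C2 is 3.20 Å long (0.04).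

A sceptic wants the saddle point located, with its height attached. Where does the transition state lie? The transition state lies at 24% of the stretch of the path in which the bonds change. And what do the bond changes make of that position? Judged by how far the bond changes have come, the transition state is early. How high is the pass? The calculation gives a 9.6 kcal/mol barrier in electronic energy above the complex of the two partners at B3LYP-D3(BJ)/def2-SVP in the gas phase. Beside it stands a 12.3 kcal/mol barrier in electronic energy above the complex of the two partners at ωB97M-V/def2-TZVP//B3LYP-D3(BJ)/def2-SVP in the gas phase.

Look again at the pairs C4 and C3, S7 and C2. What do they show at the middle of the stretch? 50% into the stretch of the path in which the bonds change, the electronic energy at B3LYP-D3(BJ)/def2-SVP in the gas phase stands at 0.4 kcal/mol below the complex of the two partners; C4-C3 is 1.81 Å long (bond order 0.72), S7-C2 is 2.80 Å long (0.48).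

The point at 50% of that stretch is not the path's end: its energy stands 43.4 kcal/mol above the minimum at the product end of the path. The whole step comes out with a reaction energy of -43.8 kcal/mol in electronic energy between the minima at the two ends of the path at B3LYP-D3(BJ)/def2-SVP in the gas phase. On the same geometries the more reliable ωB97M-V/def2-TZVP gives this step a reaction energy of -55.5 kcal/mol.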